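A: In `c1c(cccc1)/[CH:3]=[CH:1]/C(=O)Nc1c(C)cccc1C.[CH:7]1=[CH:5]C[CH:2]=[CH:8]1.FC(c1cc(NC(=S)NC2CCCCC2)cc(C(F)(F)F)c1)(F)F>>c1([C@@H:3]2[C@@H:1](C(=O)Nc3c(C)cccc3C)[C@@H:2]3C[C@H:5]2[CH:7]=[CH:8]3)ccccc1.C1CCCC(NC(=S)Nc2cc(C(F)(F)F)cc(c2)C(F)(F)F)C1` two bonds have to form, C3-C5 and C1-C2. Nothing drawn breaks outright. C1-C3 turns into a single bond, C5-C7 drops to a single bond, C8-C2 drops to a single bond, and C7-C8 becomes double.

B: As drawn, the step is a Diels-Alder reaction of an unsaturated carbonyl compound with a thiourea beside it. What sits on the reacting atoms?

A: C1 carries the amide carbonyl, whose nitrogen bears a dimethylphenyl ring. C3 carries a phenyl ring. C2 and C5 are both joined to the methylene carbon of the cyclopentadiene. The aryl cyclohexyl thiourea stands on both sides of the arrow, unchanged.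

B: Then C1 and C3 carry different groups. Do the two new bonds differ at the transition state, and by how much? What is the thiourea doing there?

A: Take the lengths. The saddle point shows 2.12 Å for C3-C5 and 2.28 Å for C1-C2. In the product the calculation finds C3-C5 measuring 1.57 Å at the product end, beside C1-C2 measuring 1.56 Å at the product end of the path.

B: What about the bond orders at the saddle point, for the new bonds and for the old ones?

A: The Wiberg bond orders stem from GFN2-xTB. For the new bonds, the calculation returns C3-C5 with a bond order of 0.36 in the transition state, beside C1-C2 with a bond order of 0.28. The alkene unit of the substrate has C1-C3 with a bond order of 1.42. The cyclopentadiene ring carries C5-C7 with a bond order of 1.44, C7-C8 with a bond order of 1.40 and C8-C2 with a bond order of 1.48.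

B: How high is the barrier to reach that structure?

A: The neural network potential OrbMol v2 gave the energies and coordinates. The potential was trained to match ωB97M-V/def2-TZVPD. A small network trained on like steps at the potential's target DFT level corrected both geometries and energies. The zero is the path's first minimum, with gas-phase electronic energy; in that minimum the molecules form a single complex. The climb comes out as a 22.7 kcal/mol barrier. The barrier starts from a single conformer and arrangement of the partners, and a lower one is not ruled out.

B: And where does the step come to rest in energy?

A: For the whole step, the calculation finds a -18.6 kcal/mol reaction energy, between the path's two minima, where the products remain together as one complex. The drawing leaves out a hydrogen bond from a hydrogen on nitrogen of the aryl cyclohexyl thiourea to a carbonyl oxygen, present at all three points. Not drawn is a hydrogen bond at all three points, from another hydrogen on nitrogen of the aryl cyclohexyl thiourea to a carbonyl oxygen. The carbonyl group on the alkene lies under the diene (endo), and the other approach is not told here.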